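In the reactant, `C[n:5]1[n:8][n:1][c:2](-c2ccc(OC(F)(F)F)o2)[n:3]1`, a methyl group sits on the ring nitrogen N5, and the ring carbon C2 carries a furan ring, joined through a furan carbon adjacent to the furan oxygen. The other carbon adjacent to that oxygen bears a trifluoromethoxy group. The three remaining atoms of the five-membered tetrazole ring, N1, N3 and N8, bear no substituent; N3 stands between the two substituted atoms, while N8 and N1 form the bonded pair on the other path from N5 to C2. With labels on the reacting atoms, the step is drawn as `C[n:5]1[n:8][n:1][c:2](-c2ccc(OC(F)(F)F)o2)[n:3]1>>C[N-:5][N+:3]#[C:2]c1ccc(OC(F)(F)F)o1.[N:8]#[N:1]`. The step drawn here, read from left to right, is a loss of dinitrogen from a 2-substituted tetrazole to a nitrile imine. Two ring bonds break, C2-N1 and N5-N8. Their breaking releases the pair N8 and N1 as `[N:8]#[N:1]`, in which N8-N1 is drawn as a triple bond. The other product is the open chain `C[N-:5][N+:3]#[C:2]c1ccc(OC(F)(F)F)o1`, with N3 in the middle, N5 at one end and C2 at the other. In this chain C2-N3 is drawn as a triple bond, and C2 has N3 and the furan carbon as its two neighbours. N5 has a formal negative charge, with the methyl carbon and N3 as its two neighbours, and N3 has a formal positive charge. The reactant as drawn has no formal charges. As its zero a barrier has the reactant at its lowest located minimum; barriers are told in electronic energy, at B3LYP-D3(BJ)/def2-SVP; the structures are the gas-phase ones throughout, and a solvent model is laid on them in single-point calculations. This step's barrier is 43.9 kcal/mol in the gas phase and 47.2 kcal/mol in a conductor-like polarizable continuum model of acetonitrile, a shift of +3.3 kcal/mol with the change of medium. Looking at all 274 counted steps of this class, eight of ten shifts lie from +1.0 kcal/mol to +3.6 kcal/mol, around a median of +3.0 kcal/mol; this step is one of the counted; it lies within that span. With a further step of the class in view, the barrier in the gas phase plus 3.0 kcal/mol serves as the estimate of the one in the conductor-like model of acetonitrile; the margin that goes with the estimate is 2.0 kcal/mol, the span's greatest distance from the median; the margin is as wide as the shift scatters in the class and says nothing of a model's accuracy; more than half of the median shift is margin here (2.0 kcal/mol of 3.0 kcal/mol): the direction carries to a further step, the size much less so. For the step at hand, 43.9 kcal/mol plus 3.0 kcal/mol gives 46.9 kcal/mol; the barrier computed in the conductor-like model of acetonitrile is 47.2 kcal/mol, and that leaves 0.3 kcal/mol, inside the margin; with nothing added the gap would be 3.3 kcal/mol.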